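`O=C1CC[N+:2](=[CH2:7])[N-:1]1.C[CH:5]=[CH2:8]`

We change one thing on the board: the group on C5. The methyl member has the alkene `C[CH:5]=[CH2:8]`, and the allyl member has `C=CC[CH:5]=[CH2:8]`, with the allyl group standing where the methyl group stood. The other molecule is the same in both, `O=C1CC[N+:2](=[CH2:7])[N-:1]1`, a ring that holds N1 and N2 side by side, with the carbonyl carbon on N1 and the methylene end C7 on N2.

Let us draw the whole step for each member. The methyl member runs `O=C1CC[N+:2](=[CH2:7])[N-:1]1.C[CH:5]=[CH2:8]>>C[C@@H:5]1[CH2:7][N:2]2CCC(=O)[N:1]2[CH2:8]1`, and the allyl member runs `O=C1CC[N+:2](=[CH2:7])[N-:1]1.C=CC[CH:5]=[CH2:8]>>C=CC[C@H:5]1[CH2:7][N:2]2CCC(=O)[N:1]2[CH2:8]1`. Two bonds form, C7-C5 and N1-C8. C7-N2 drops to a single bond, and C5-C8 drops to a single bond as well. The change therefore sits directly on a reacting atom: C5 carries the group and gains a bond to C7. Its neighbour C8 carries hydrogens and no group, and it gains a bond to N1. The allyl group brings a double bond of its own, and that double bond is drawn unchanged in the product.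

What we want to know can go on the board as questions. How high is the barrier in each member? Does C7-C5, the bond at the carbon that carries the group, stand differently at the transition state? And what about N1-C8, one atom further from the group?

We start with the convention for our energies: the level is ωB97M-V/def2-TZVP//B3LYP-D3(BJ)/def2-SVP in the gas phase, the energies are given in electronic energy and a barrier is counted from the separated molecules, unless something else is named. Each member's transition state is the endo one; the exo paths are not compared here. In the calculation, from the methyl member to the allyl member the barrier in electronic energy above the separated molecules at ωB97M-V/def2-TZVP//B3LYP-D3(BJ)/def2-SVP in the gas phase goes down by 1.4 kcal/mol, from 12.6 kcal/mol to 11.2 kcal/mol.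

Now we look at each transition state, taking C7-C5 and then N1-C8, and adding the charges on the four atoms that form these bonds. For the terms we use here, by bond order is meant the Wiberg bond order in the IAO basis, by charge the IAO charge, at B3LYP-D3(BJ)/def2-SVP. As for the place on the path, the transition state is early in both members. How far has each new bond come in the two members, and what charge sits on each of these atoms? Setting the two optimised structures side by side, the two members are about the same in the share of its change in bond order that C7-C5 has made, the share of its change in bond order that N1-C8 has made, the charge on C7, the charge on N1, the charge on C5 and the charge on C8, all at the transition state.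

Where does the step end? The methyl member arrives at `C[C@@H]1CN2CCC(=O)N2C1`, and the allyl member arrives at `C=CC[C@H]1CN2CCC(=O)N2C1`. For these two ends of the step, the reaction energy in electronic energy between the separate, relaxed molecules of the two sides at ωB97M-V/def2-TZVP//B3LYP-D3(BJ)/def2-SVP in the gas phase for the allyl member, -45.6 kcal/mol, is lower than that for the methyl member, -44.5 kcal/mol.

Last, we take the barriers from the method that supplied the geometries: the barrier in electronic energy above the separated molecules at B3LYP-D3(BJ)/def2-SVP in the gas phase for the methyl member, 7.9 kcal/mol, is higher than that for the allyl member, 6.2 kcal/mol.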